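Student: Which bonds have to be made, and which have to change, in `Clc1cccc(/[CH:5]=[S+:9]/[O-:8])c1.C[C:4]#[C:7]C=O>>C[C:4]1=[C:7](C=O)[C@@H:5](c2cccc(Cl)c2)[S:9][O:8]1`?

Tutor: Two bonds have to be made, C5-C7 and O8-C4. As drawn, from left to right, this step is a 1,3-dipolar cycloaddition of a sulfine (a thiocarbonyl oxide) to an alkyne. This sulfine has two forms, and this step starts from the one with the larger group on carbon across from the oxygen; its barrier and reaction energy count from that form alone.

Take the sulfine `Clc1cccc(/[CH:5]=[S+:9]/[O-:8])c1` to begin with. Its carbon C5 carries one hydrogen and a phenyl ring with a chlorine meta to the point of attachment, and C5 is double-bonded to S9. S9 bears a formal positive charge, and O8, singly bonded to S9, bears a formal negative charge. The alkyne `C[C:4]#[C:7]C=O` is a four-carbon aldehyde: C4 carries a methyl group, C7 carries the aldehyde group, and the triple bond runs between these two carbons. The new bonds link C5 to the aldehyde-bearing C7 and O8 to the methyl-bearing C4. The product `C[C:4]1=[C:7](C=O)[C@@H:5](c2cccc(Cl)c2)[S:9][O:8]1` has a five-membered ring of C4, C7, C5, S9 and O8, with C7-C4 as its one double bond. S9 links C5 and O8, and neither S9 nor O8 carries a formal charge there. C5 holds four different groups, namely hydrogen, the chlorinated phenyl ring, C7 and S9, and the drawing gives it one defined configuration. The drawing breaks no bond outright: C5-S9 drops to a single bond, and C7-C4 drops to a double bond.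

Every structure stays as optimised in the gas phase; a solvent model changes the energy alone; one level serves throughout, B3LYP-D3(BJ)/def2-SVP, and the energies are electronic; each barrier stands above the separated molecules. From the gas phase to a conductor-like polarizable continuum model of toluene this step's barrier goes from 5.3 kcal/mol to 7.0 kcal/mol, a shift of +1.7 kcal/mol with the change of medium. Among the steps counted for the class, 695 in all, eight of ten shifts lie from +0.9 kcal/mol to +2.3 kcal/mol, around a median of +1.7 kcal/mol; this step is one of the counted; it lies within that span. Should a further step of the class come up, the barrier in the gas phase plus 1.7 kcal/mol serves as the estimate of the one in the conductor-like model of toluene, in most cases within 0.8 kcal/mol, the farthest that the span runs from its median; the margin is as wide as the shift scatters in the class and says nothing of a model's accuracy. For the step at hand, 5.3 kcal/mol plus 1.7 kcal/mol gives 7.0 kcal/mol, the very value computed in the conductor-like model of toluene, to the tenth; with nothing added the gap would be 1.7 kcal/mol.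

How often such an estimate holds was counted on some computed cases of the class; for further cases it may hold less often.

The def2-SVP basis is too small for the bonds of oxidised sulfur. With the geometries unchanged, a better level, ωB97M-V/def2-TZVP, gives this step a gas-phase barrier of 15.1 kcal/mol.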